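`O=C(c1cc[c:8](-[c:6]2[n:3][o:5][c:7](=O)[o:2]2)o1)C(F)(F)F`

The reacting centre is a five-membered ring attached through its carbon C6 to C8 of a furan. C6 also carries the ring atoms N3 and O2. N3 is bonded to O5, O5 to C7, and C7 closes the ring through O2 and bears a carbonyl oxygen outside it. The furan holds a trifluoroacetyl group on its other carbon next to the furan oxygen. The reaction as drawn is `O=C(c1cc[c:8](-[c:6]2[n:3][o:5][c:7](=O)[o:2]2)o1)C(F)(F)F>>O=C(c1cc[c:8]([N:3]=[C:6]=[O:2])o1)C(F)(F)F.O=[C:7]=[O:5]`. As drawn, from left to right, this step is a loss of carbon dioxide from a dioxazolone to an isocyanate (the Lossen type). In the drawing, C8-N3 forms, and C8-C6, N3-O5 and C7-O2 break. In the drawn products C6 stands between N3 and O2 in the isocyanate, and C7 stands with O5 in carbon dioxide.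

The forecaster reasoned that the weak N3-O5 bond would be the natural place to start. Stretching it should weaken C7-O2 too, since C7 could leave as linear carbon dioxide only once both these ring bonds were gone. The forecaster expected the shift of the furyl group from C6 to N3 to lag, because the trifluoroacetyl group would drain the furan. The forecaster concluded that C7-O2 should change ahead of C8-N3. It pictured a path that would run in two distinct stages through a single saddle. The forecaster judged that the saddle would be central. The forecaster argued that a nitrogen-oxygen bond and a carbon-oxygen bond would have to loosen before the energy of forming carbon dioxide and the isocyanate could be felt, and that help from the migrating group should lower the cost somewhat.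

For the path itself, unless something else is named, an energy here is an electronic energy at B3LYP-D3(BJ)/def2-SVP in the gas phase and a barrier is counted from the minimum at the reactant end of the path. The bond orders are of Wiberg's kind, in the IAO basis. Look at the ring bonds C7-O2 and N3-O5, beside C8-N3 and C8-C6: at 3% of the stretch of the path in which the bonds change, the electronic energy at B3LYP-D3(BJ)/def2-SVP in the gas phase is 11.6 kcal/mol above the minimum at the reactant end of the path, with C8-N3 at 2.36 Å (bond order 0.02), C8-C6 at 1.49 Å (1.00), N3-O5 at 1.44 Å (0.96), C7-O2 at 1.55 Å (0.80).

Where does the transition state lie? The transition state lies at 37% of the stretch of the path in which the bonds change. The climb to it comes out as a 43.3 kcal/mol barrier at ωB97M-V/def2-TZVP//B3LYP-D3(BJ)/def2-SVP in the gas phase, in electronic energy, above the minimum at the reactant end of the path. The path's own figure is a 40.8 kcal/mol barrier at B3LYP-D3(BJ)/def2-SVP in the gas phase, in electronic energy, above the minimum at the reactant end of the path. The blind forecast of 31.0 kcal/mol for the barrier in electronic energy above the minimum at the reactant end of the path at B3LYP-D3(BJ)/def2-SVP in the gas phase was 9.8 kcal/mol too low. The blind forecast that the transition state would be central holds: the four forming and breaking bonds have made 44% of their change in bond order at the transition state, on average: by that measure (under 40% early, over 60% late) it is central; where it lies on the way, in per cent of the stretch, is another measure.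

Do the bonds change together or one after the other? The blind forecast that C7-O2 would change before C8-N3 along the path holds: along the path C8-N3 lags behind C7-O2. Along the path C8-N3 lags behind N3-O5. On the shape of the path, the blind forecast that the path would run in two stages does not hold: along the path the bonds change in one stage. The four drawn bonds can each be traced on their own. C7-O2 reaches half of its change at 18% of the stretch of the path in which the bonds change, and N3-O5 reaches half of its change at 31% of that stretch. By this measure C7-O2 leads, so the forecaster's guess that the reaction would start at N3-O5 does not hold. C8-N3 reaches half of its change at 61% of that stretch, and C8-C6 reaches half of its change at 66% of that stretch.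

The atoms to look at next are C8, N3 and C6: at 51% of the stretch of the path in which the bonds change, the electronic energy at B3LYP-D3(BJ)/def2-SVP in the gas phase is 35.3 kcal/mol above the minimum at the reactant end of the path, with C8-N3 at 1.92 Å (bond order 0.38), C8-C6 at 1.54 Å (0.76), N3-O5 at 2.14 Å (0.12), C7-O2 at 2.34 Å (0.07). From the point at 51% of that stretch the energy has 88.3 kcal/mol yet to fall to the minimum at the product end of the path. The step comes to a reaction energy of -53.0 kcal/mol at B3LYP-D3(BJ)/def2-SVP in the gas phase, in electronic energy, between the minima at the two ends of the path.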